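Which bonds have to be made and broken in `COC(=O)[CH:2]=[N+:6]=[N-:5].C[CH:4]=[S:9]>>COC(=O)[C@@H:2]1[N:6]=[N:5][C@H:4](C)[S:9]1`, and what barrier does the step have? As drawn, from left to right, this step is a 1,3-dipolar cycloaddition of a diazo compound to a thiocarbonyl group.

Two bonds have to be made: C2-S9 and N5-C4. Both join the two molecules, which are separate on the left of the arrow. No single bond is broken and no atom leaves. As drawn, C2-N6 drops to a single bond, and S9-C4 drops to a single bond. N6-N5 is drawn as a double bond on both sides of the arrow.

The diazo compound `COC(=O)[CH:2]=[N+:6]=[N-:5]` is methyl diazoacetate. Its open chain runs C2, N6, N5, with a double bond drawn between each pair of neighbours. N6 carries the formal positive charge and the terminal N5 carries the formal negative charge. C2 carries one hydrogen and the ester group, a methyl ester joined to C2 through its carbonyl carbon. The partner `C[CH:4]=[S:9]` is thioacetaldehyde: S9 is double-bonded to C4 and has no other neighbour, while C4 carries one hydrogen and a methyl group. Neither reactant contains a ring. The orientation as drawn puts the carbon end of the diazo chain on sulfur and the terminal nitrogen on the carbon of the thiocarbonyl group.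

The product `COC(=O)[C@@H:2]1[N:6]=[N:5][C@H:4](C)[S:9]1` has a new five-membered ring of C2, N6, N5, C4 and S9, and it carries no formal charges. Sulfur now links the two ring carbons. C2 keeps its hydrogen and the ester group, C4 keeps its hydrogen and methyl group, and each of these two carbons is a stereocentre, with its configuration as drawn.

Both barriers are electronic energies in the gas phase, counted from the separated molecules, on geometries from B3LYP-D3(BJ)/def2-SVP. Between B3LYP-D3(BJ)/def2-SVP and ωB97M-V/def2-TZVP this step's barrier moves by +4.2 kcal/mol: from 3.8 kcal/mol to 8.0 kcal/mol. Of its class 30 steps are computed alike: for them that move has a median of +4.0 kcal/mol, and eight of ten lie between +3.2 kcal/mol and +4.8 kcal/mol: this step lies inside that span. What to allow for on a next step of this class computed alike: 0.8 kcal/mol around the barrier at B3LYP-D3(BJ)/def2-SVP with the class's median added, as in eight of ten or more of these steps. This step's own sum, 7.8 kcal/mol, misses its barrier at ωB97M-V/def2-TZVP by 0.2 kcal/mol: within the allowance; taken as it is, the barrier at B3LYP-D3(BJ)/def2-SVP misses that at ωB97M-V/def2-TZVP by 4.2 kcal/mol; this step is itself among the 30 steps counted.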